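`O=[C:1]=[CH:9]Cl.BrC=[C:7]=[O:6]`

We start with what stands on the reacting atoms. C9 carries a chlorine and a hydrogen and is double-bonded to C1, which carries a terminal oxygen. C7 is double-bonded to O6 and to a carbon that carries a bromine. On the board we write the step as `O=[C:1]=[CH:9]Cl.BrC=[C:7]=[O:6]>>O=[C:1]1[C@H:9](Cl)/[C:7](=C/Br)[O:6]1`. As drawn, from left to right, this step is a [2+2] cycloaddition of two ketenes to a 4-alkylidene beta-lactone (the diketene type). Two bonds form, C9-C7 and C1-O6. C9-C1 drops to a single bond and C7-O6 drops to a single bond. The product ring has four members, with a carbonyl in the ring and a bromine-bearing double bond outside it.

What should all this cost? The forecaster pictured two ketenes forced together in a crossed approach. It reasoned that closed-shell repulsion would build up with no catalyst to ease it, and that this repulsion would govern the height of the barrier. The forecaster expected the two halogens to withdraw density and raise the barrier further. The forecaster reasoned that trading two pi bonds for two sigma bonds should pay. It expected a four-membered ring to give part of that gain back, so the step should be clearly downhill without being dramatically so.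

Now we need a convention for the numbers. Barriers are counted from the separated molecules; unless something else is named they are given in electronic energy, in the gas phase, at ωB97M-V/def2-TZVP//B3LYP-D3(BJ)/def2-SVP. For the saddle point of this step the calculation finds a barrier in electronic energy above the separated molecules at ωB97M-V/def2-TZVP//B3LYP-D3(BJ)/def2-SVP in the gas phase that comes to 13.9 kcal/mol. On the height of that climb, the blind forecast of 31.0 kcal/mol for the barrier in electronic energy above the separated molecules at ωB97M-V/def2-TZVP//B3LYP-D3(BJ)/def2-SVP in the gas phase was 17.1 kcal/mol too high.

This is one of several numbers for the same saddle point. The count can also begin once the two partners have met. The calculation then returns a barrier in electronic energy above the complex of the two partners at ωB97M-V/def2-TZVP//B3LYP-D3(BJ)/def2-SVP in the gas phase that comes to 16.8 kcal/mol. How far apart do the two starting points lie on the geometries' own method? Counted from the complex of the two partners the barrier in electronic energy at B3LYP-D3(BJ)/def2-SVP in the gas phase is 4.8 kcal/mol higher than counted from the separated molecules. Keep basis-set superposition in mind: with a double-zeta basis, partners that sit close use each other's basis functions, so the complex and the saddle point both come out a few kcal/mol too low relative to the separated molecules.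

Next we keep the geometries fixed and change only the method behind the energy. The barrier in electronic energy above the separated molecules in the gas phase, always with the saddle point and the minima on both sides as optimised at B3LYP-D3(BJ)/def2-SVP, comes to 11.7 kcal/mol at B3LYP-D3(BJ)/def2-SVP, 13.2 kcal/mol at M06-2X/6-31G(d), 14.9 kcal/mol at ωB97X-D/def2-SVP, 15.5 kcal/mol at ωB97X-D/def2-TZVP and 13.9 kcal/mol at ωB97M-V/def2-TZVP. Each of these can also be held against the method that made the geometries. Going from B3LYP-D3(BJ)/def2-SVP to M06-2X/6-31G(d)//B3LYP-D3(BJ)/def2-SVP, in electronic energy in the gas phase, raises the barrier, counted from the separated molecules, by 1.5 kcal/mol. In the same comparison, going from B3LYP-D3(BJ)/def2-SVP to ωB97X-D/def2-SVP//B3LYP-D3(BJ)/def2-SVP, in electronic energy in the gas phase, raises the barrier, counted from the separated molecules, by 3.2 kcal/mol. Last in the row, going from B3LYP-D3(BJ)/def2-SVP to ωB97X-D/def2-TZVP//B3LYP-D3(BJ)/def2-SVP, in electronic energy in the gas phase, raises the barrier, counted from the separated molecules, by 3.8 kcal/mol.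

That leaves where the step leads. Across the whole step the calculation arrives at a reaction energy in electronic energy between the separate, relaxed molecules of the two sides at ωB97M-V/def2-TZVP//B3LYP-D3(BJ)/def2-SVP in the gas phase that comes to -35.5 kcal/mol. As for that energy, the blind forecast of -21.0 kcal/mol for the reaction energy in electronic energy between the separate, relaxed molecules of the two sides at ωB97M-V/def2-TZVP//B3LYP-D3(BJ)/def2-SVP in the gas phase was 14.5 kcal/mol too high. Along the path itself we have a reaction energy in electronic energy between the minima at the two ends of the path at ωB97M-V/def2-TZVP//B3LYP-D3(BJ)/def2-SVP in the gas phase that comes to -32.6 kcal/mol. Beside it stands a reaction energy in electronic energy between the minima at the two ends of the path at B3LYP-D3(BJ)/def2-SVP in the gas phase that comes to -30.4 kcal/mol.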